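Which bonds form and which break in this step? `[Au+:1]<-1(<-[C:5](#[CH:3]1)CN[C:2](=[O:4])/C=C(\CCc1ccc(cc1)Br)c1ccccc1)<-[P](C)(C)C>>[Au:1](/[CH:3]=[C:5]1/[O:4][C:2](/C=C(/c2ccccc2)CCc2ccc(Br)cc2)=[NH+]C1)<-[P](C)(C)C`. As the drawing has it, C5-O4 forms, and Au1-C5 breaks. What happens here is the closure of a five-membered ring by an amide oxygen on a gold-bound alkyne. An arrow in the drawing shows a ligand atom that lends electrons to the metal, and neighbouring carbons with arrows are held side-on as one unit. At the start Au1 bears trimethylphosphine, and beside the phosphine the metal has C3 and C5 of the alkyne in its side-on hold. From C5 the chain runs through a methylene carbon and a nitrogen bearing hydrogen to the amide carbon C2. That carbon carries O4 and a vinyl group, whose far carbon bears a phenyl ring and a bromophenylethyl chain. At the end the new ring holds O4, C2, the nitrogen, the methylene carbon and C5, the nitrogen bears a positive charge, and C3 is a vinyl carbon bonded to Au1 with the phosphine still on the metal. Coordinates and energies were taken from OrbMol v2 (a neural network potential). The system is a singly charged cation, treated without a counterion.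

The forecaster saw the structures, the type of step, the method and a remark on the start, but no number. The forecaster reasoned that cationic gold, carrying a compact but electron-rich phosphine, made the alkyne strongly electrophilic, and that the amide oxygen O4 was a good neutral nucleophile for the internal carbon C5. It judged that the short tether forced the oxygen in at a somewhat strained angle, and that the alkyne had to bend as well, at some cost in energy. The styryl-type group on C2 was taken to help by stabilising the positive charge growing on the ring, where the proton stayed on nitrogen. C3 carried only hydrogen, and the forecaster therefore let the metal slip readily toward it while C5 lost its bond to gold as the oxygen arrived. With the charge well spread throughout, a modest barrier seemed likely, and the step looked clearly downhill, as a weak carbon-carbon bond gave way to a carbon-oxygen bond and a strong gold-vinyl bond, though the unrelieved cationic ring limited the gain. From a low barrier and a downhill step the forecaster expected a fairly early saddle point, with C5-O4 still long and the metal already slipped.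

Now to what the calculation found, beginning with the bond being made. At the transition state C5-O4 is 2.18 Å, at the end 1.46 Å. The guess for C5-O4 at the transition state, 2.05 Å, ended up 0.13 Å too short. The bond being broken comes next. Au1-C5 measures 2.66 Å at the saddle, against 2.37 Å at the start and 3.00 Å at the end. On Au1-C5 in the transition state the forecaster offered 2.60 Å, which is 0.06 Å too short. C3 stays bonded to Au1 throughout. At the start Au1-C3 is 2.23 Å, at the transition state 2.13 Å, at the end 2.06 Å. The angle Au1-C3-C5 goes from 81° at the start to 101° in the transition state and to 124° at the end. The remaining distances belong to the alkyne and the amide. C3-C5 runs from 1.22 Å through 1.24 Å at the saddle to 1.31 Å. O4-C2 runs from 1.22 Å through 1.23 Å in the transition structure to 1.30 Å. OrbMol v2 aims to copy ωB97M-V/def2-TZVPD; a small network taught at this level on like steps corrected its electronic energies. Attention now moves to the energy of the step. Barriers count from the starting form, as gas-phase electronic energy. The forward step climbs over a barrier of 2.3 kcal/mol. The barrier rests on a single initial conformer. The guess of 11.0 kcal/mol for the barrier proved 8.7 kcal/mol too high. The second minimum sits 16.6 kcal/mol below the first, which leaves 18.9 kcal/mol for the reverse step. The forecast of -15.0 kcal/mol for the end minus the start ended up 1.6 kcal/mol too high. In one direction, forward or back, the barrier lies near the method's error.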